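`O=[S:9](c1ccco1)c1ccco1.C[C:4](=[O:6])[O:3][OH:7]`

The sulfur atom S9 of `O=S(c1ccco1)c1ccco1` carries one oxygen and two five-membered rings, each joined through the carbon next to its ring oxygen. In `C[C:4](=[O:6])[O:3][OH:7]` two oxygens, O3 and O7, are bonded to each other. O3 is also bonded to C4, which bears a methyl group and the double-bonded O6, and O7 carries the hydrogen H7.

The step runs `O=[S:9](c1ccco1)c1ccco1.C[C:4](=[O:6])[O:3][OH:7]>>O=[S:9](c1ccco1)(c1ccco1)=[O:7].C[C:4]([OH:6])=[O:3]`. As drawn, from left to right, this step is an oxidation of a sulfoxide to a sulfone by a peracid.

Which atoms change partners? O7 ends on S9, and H7 ends on O6. On the drawing, S9-O7 forms and H7-O6 forms, while O7-H7 breaks and O7-O3 breaks. In the acid on the right, C4-O6 drops to a single bond and O3-C4 rises to a double bond. S9 now carries two oxygens and keeps both rings.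

Where do the structures come from? The saddle point and the minima on both sides were optimised at B3LYP-D3(BJ)/def2-SVP in the gas phase. Every other level named here is a single point on those geometries.

How high is the barrier for this step? Energies are given in electronic energy at B3LYP-D3(BJ)/def2-SVP in the gas phase, unless something else is named, and a barrier is counted from the separated molecules. The calculation gives a barrier in electronic energy above the separated molecules at B3LYP-D3(BJ)/def2-SVP in the gas phase that comes to 7.7 kcal/mol.

What do the single points give for this saddle point? Next comes a barrier in electronic energy above the separated molecules at B3LYP/6-31G(d)//B3LYP-D3(BJ)/def2-SVP in the gas phase that comes to 12.4 kcal/mol. Then comes a barrier in electronic energy above the separated molecules at ωB97X-D/6-311+G(d,p)//B3LYP-D3(BJ)/def2-SVP in the gas phase that comes to 19.7 kcal/mol.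

And what separates the two sides of the reaction, taking the levels in the same order? The optimised minima yield a -52.5 kcal/mol reaction energy in electronic energy between the separate, relaxed molecules of the two sides at B3LYP-D3(BJ)/def2-SVP in the gas phase. The first single point gives a -53.8 kcal/mol reaction energy in electronic energy between the separate, relaxed molecules of the two sides at B3LYP/6-31G(d)//B3LYP-D3(BJ)/def2-SVP in the gas phase. The second single point gives a -56.6 kcal/mol reaction energy in electronic energy between the separate, relaxed molecules of the two sides at ωB97X-D/6-311+G(d,p)//B3LYP-D3(BJ)/def2-SVP in the gas phase.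

How far does each single-point barrier stand from the one at the level of the geometry? Set against B3LYP-D3(BJ)/def2-SVP, B3LYP/6-31G(d)//B3LYP-D3(BJ)/def2-SVP raises the barrier, counted from the separated molecules, by 4.7 kcal/mol, both in electronic energy in the gas phase. For the second single point, set against B3LYP-D3(BJ)/def2-SVP, ωB97X-D/6-311+G(d,p)//B3LYP-D3(BJ)/def2-SVP raises the barrier, counted from the separated molecules, by 12.0 kcal/mol, both in electronic energy in the gas phase. Outside that comparison, for steps of this kind the more reliable ωB97M-V/def2-TZVP puts the reaction energy about 13 kcal/mol lower than ωB97X-D/6-311+G(d,p) does, which would make it about -70 kcal/mol for this step. ωB97M-V/def2-TZVP also gives this step a barrier of 20.4 kcal/mol, though it may overshoot there.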